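Which bonds have to be made and broken in `Clc1ccc([C@@:4]23[CH:9]=[CH:5][C@@H:2]([CH:8]=[CH:10]2)[CH2:7][CH2:1]3)cc1>>Clc1ccc(-[c:4]2[cH:9][cH:5][cH:2][cH:8][cH:10]2)cc1.[CH2:7]=[CH2:1]`?

The step drawn here, read from left to right, is a retro-Diels-Alder loss of an alkene from a bicyclooctadiene to an arene.

Which bonds are lost? Two bonds break, C4-C1 and C2-C7. Every other change lies in a bond already present in the reactant.

What is the reactant? It is a bicyclic hydrocarbon skeleton with two bridgehead carbons, C4 and C2, joined by three bridges of two carbons each. In one bridge, C9 stands on C4 and C5 on C2, with a double bond between C9 and C5. In the second, C10 stands on C4 and C8 on C2, with a double bond between C8 and C10. In the third, C1 stands on C4 and C7 on C2, with a single bond between C1 and C7. Any two bridges make a six-membered ring, and the skeleton holds three such rings.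

What sits at the reacting atoms? C4 carries a para-chlorophenyl group and no hydrogen, and C2 carries one hydrogen. C9, C5, C8 and C10 carry one hydrogen each, and C1 and C7 carry two each. Both bridgeheads are drawn as stereocentres.

What becomes of the remaining bonds? C7-C1 rises to a double bond. The four bonds C4-C9, C4-C10, C5-C2 and C2-C8, single in the reactant, gain double-bond character. C9-C5 and C8-C10, double in the reactant, lose part of that character.

What is new in the products? The arene is para-chlorobiphenyl, and its new ring is the benzene ring of C4, C9, C5, C2, C8 and C10, where C4 bears the para-chlorophenyl group and C2 bears its hydrogen. The other product is ethene, made of C7 and C1.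

In this class one molecule passes through the saddle point; level, geometries and harmonic frequencies: B3LYP-D3(BJ)/def2-SVP; an ideal gas, 298.15 K, 1 atm; barriers count from the reactant at its lowest located minimum. From electronic to Gibbs free energy a barrier adds three changes: zero-point energy, thermal enthalpy, and entropy times minus the temperature. A correction of -2.9 kcal/mol leads from 26.4 kcal/mol in electronic energy to 23.5 kcal/mol in free energy. The entropy term alone comes to -0.8 kcal/mol: a single molecule keeps its translation and nearly all its rotation on the way to the saddle point. 113 reactions counted for the class: a median correction of -3.0 kcal/mol, four in five between -3.4 kcal/mol and -2.7 kcal/mol; here it lies inside that range. What to try on a further reaction of the class: take off 3.0 kcal/mol, allow a margin of 0.4 kcal/mol; at least four cases in five stayed inside that. What the median correction gives here, 23.4 kcal/mol, misses the computed 23.5 kcal/mol by 0.1 kcal/mol: inside the margin.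

How often such an estimate holds was counted on some computed cases of the class; for further cases it may hold less often.

B3LYP-D3(BJ)/def2-SVP puts this step's electronic barrier too low: on the same geometries ωB97M-V/def2-TZVP gives 33.8 kcal/mol.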